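Which bonds have to be made and broken in this reaction, `Fc1cc(F)cc([C:9]#[N+:6][S-:8])c1.FC(F)(F)[C:5]#[CH:1]>>Fc1cc(F)cc(-[c:9]2[n:6][s:8][cH:1][c:5]2C(F)(F)F)c1`? Two bonds form, C9-C5 and S8-C1, and none breaks. C9-N6 and C5-C1 stay in place, each drawn as a triple bond on the left and as a ring bond on the right.

What do you have on the left? The partner with the difluorophenyl ring is a nitrile sulfide. C9 carries that ring and is triple-bonded to N6, N6 bears a formal plus charge, and S8, bonded to N6, bears a formal minus charge. So this molecule offers two reacting ends, C9 and S8, with N6 between them. The other partner is a terminal alkyne. C5 carries the trifluoromethyl group, and C1 carries the hydrogen.

Which end of the alkyne meets which end of the nitrile sulfide? You can read that off the product. S8 is joined to C1, the carbon with the hydrogen, and C9 is joined to C5, the carbon with the trifluoromethyl group.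

What ring do you get? Walk round it: C9, N6, S8, C1, C5, and back to C9. That is a five-membered ring, an isothiazole, built from three atoms of one partner and two of the other. The formal charges are gone from the drawing, and N6 and S8 are neutral as drawn in the product. The difluorophenyl ring now hangs on C9, and the trifluoromethyl group stands on C5. Both of these groups come through unchanged as drawn.

How high is the barrier to closing this ring? Each number in a solvent rests on single points at the gas-phase geometries, in electronic energy at B3LYP-D3(BJ)/def2-SVP, and is set against the gas phase; the barrier is counted from the complex of the two partners; up to 0.5 kcal/mol counts as about the same. The calculation finds a barrier of 12.1 kcal/mol in the gas phase. For acetonitrile, the conductor-like model raises the barrier by 0.5 kcal/mol; SMD raises it by 0.7 kcal/mol: the first counts as about the same as in the gas phase. For toluene, the conductor-like model raises the barrier by 0.2 kcal/mol; SMD raises it by 0.6 kcal/mol: the first counts as about the same as in the gas phase. In the conductor-like model the barrier comes out about the same in acetonitrile and in toluene: 0.3 kcal/mol apart. Charges are IAO charges. The labelled atoms are C9, N6 and S8 of the nitrile sulfide and C5 and C1 of the alkyne; at them C9-C5 and S8-C1 form, and C9-N6 and C5-C1 each give up the triple bond drawn on the left. Signs aside, the labelled atoms bear 0.12 e more charge at the transition state than at the reactant end of the path. Of every 100 steps computed alike whose labelled atoms bear over 0.10 e more charge, signs aside, at the transition state, acetonitrile in the conductor-like model lowers the barrier in 71, leaves it about the same in 20 and raises it in 9: this step is one of the 20 with about the same barrier; in SMD acetonitrile raises this step's barrier.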